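In the reaction `Cc1ccc(C[CH2:9][C:5](=O)[CH:7]=[N+:2]=[N-:3])cc1>>Cc1ccc(C[CH2:9][CH:7]=[C:5]=O)cc1.[N:2]#[N:3]`, the carbonyl carbon C5 bears the oxygen and, on one side, the methylene carbon C9; on its other side stands C7, which carries one hydrogen and the diazo group. Within that group, N2 has the formal positive charge and N3 the formal negative charge. C9 is joined through a second methylene group to a benzene ring, and a methyl group sits on the ring opposite the chain. The ring and its methyl group carry none of the bonds that change. The left side of the arrow is one molecule, and the right side is two. C9-C5 breaks and C9-C7 forms, so C9 exchanges C5 for C7 as its neighbour. C7-N2 breaks as well, and N2 leaves with N3 as a molecule of nitrogen. C5-C7 rises to a double bond, and N2-N3 to a triple bond. C5 keeps its oxygen, so in the product it stands between two double bonds.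

The step drawn here, read from left to right, is a Wolff rearrangement.

The saddle point of this step and the minima on both sides were optimised at B3LYP-D3(BJ)/def2-SVP in the gas phase. Every other level that appears here is a single point on those structures, which are used unchanged. How high does the saddle point stand above the reactant? How far apart do the values lie from level to level, with the structures held as they are? What energy separates the two sides of the equation? Which of the levels is right stays an open question in this discussion.

For the energies that now enter, unless something else is named, an energy here is an electronic energy at B3LYP-D3(BJ)/def2-SVP in the gas phase, and a barrier is counted from the reactant at its lowest located minimum. The calculation assigns the step a barrier in electronic energy above the reactant at its lowest located minimum at B3LYP-D3(BJ)/def2-SVP in the gas phase that comes to 43.0 kcal/mol. Single points on the same structures come next, taken level by level. The first of them yields a barrier in electronic energy above the reactant at its lowest located minimum at B3LYP/6-31G(d)//B3LYP-D3(BJ)/def2-SVP in the gas phase that comes to 40.6 kcal/mol. The second brings a barrier in electronic energy above the reactant at its lowest located minimum at PBE0-D3(BJ)/def2-SVP//B3LYP-D3(BJ)/def2-SVP in the gas phase that comes to 47.9 kcal/mol. The third comes out with a barrier in electronic energy above the reactant at its lowest located minimum at M06-2X/def2-TZVP//B3LYP-D3(BJ)/def2-SVP in the gas phase that comes to 36.5 kcal/mol.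

The two ends of the step remain to be told. For the equation as a whole, the calculation returns a reaction energy in electronic energy between the separate, relaxed molecules of the two sides at B3LYP-D3(BJ)/def2-SVP in the gas phase that comes to -21.0 kcal/mol. The first single point supplies a reaction energy in electronic energy between the separate, relaxed molecules of the two sides at B3LYP/6-31G(d)//B3LYP-D3(BJ)/def2-SVP in the gas phase that comes to -25.5 kcal/mol. Next stands a reaction energy in electronic energy between the separate, relaxed molecules of the two sides at PBE0-D3(BJ)/def2-SVP//B3LYP-D3(BJ)/def2-SVP in the gas phase that comes to -17.8 kcal/mol. The third single point brings a reaction energy in electronic energy between the separate, relaxed molecules of the two sides at M06-2X/def2-TZVP//B3LYP-D3(BJ)/def2-SVP in the gas phase that comes to -31.1 kcal/mol.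

How far, then, does each barrier lie from the value at the level of the geometries? In electronic energy in the gas phase, the change from B3LYP-D3(BJ)/def2-SVP to B3LYP/6-31G(d)//B3LYP-D3(BJ)/def2-SVP lowers the barrier, counted from the reactant at its lowest located minimum, by 2.3 kcal/mol. For the second single point, in electronic energy in the gas phase, the change from B3LYP-D3(BJ)/def2-SVP to PBE0-D3(BJ)/def2-SVP//B3LYP-D3(BJ)/def2-SVP raises the barrier, counted from the reactant at its lowest located minimum, by 5.0 kcal/mol. For the third, in electronic energy in the gas phase, the change from B3LYP-D3(BJ)/def2-SVP to M06-2X/def2-TZVP//B3LYP-D3(BJ)/def2-SVP lowers the barrier, counted from the reactant at its lowest located minimum, by 6.4 kcal/mol.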